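`COC(=O)C[C:4]([C-:2](C#N)[N+:6](C)=[CH2:9])=[O:1]>>COC(=O)C[C:4]1=[C:2](C#N)[N:6](C)[CH2:9][O:1]1`

`C[N+:6](=[CH2:9])[C-:2](C#N)[CH:4]=[O:1]>>C[N:6]1[CH2:9][O:1][CH:4]=[C:2]1C#N`

The two reactions shown share their class: either one, taken from left to right as drawn, is a ring closure of an acyl azomethine ylide to a 4-oxazoline.

One group is swapped between the two structures, and it stands on C4: a (methoxycarbonyl)methyl group in the (methoxycarbonyl)methyl member, a hydrogen atom in the hydrogen member. Left-hand side of each: an open chain, with C4 double-bonded to O1 and joined to C2. C2 carries the formal negative charge and is joined to N6, which carries the formal positive charge and is double-bonded to the methylene carbon C9. Right-hand side of each: a five-membered ring of O1, C4, C2, N6 and C9, with no formal charges left. New on the right is C9-O1, and that bond closes the ring. No pair of atoms bonded on the left is unbonded on the right. N6-C9 drops to a single bond, C4-O1 drops to a single bond, and C2-C4 rises to a double bond. The changed group sits directly on C4 on both sides, and C4 is an atom whose bonds change. On the right, C4 is the ring atom next to O1, an end of the new bond. In the (methoxycarbonyl)methyl member, a methylene carbon is the atom attached to C4, and the ester group hangs on that carbon.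

Which member has the lower, that is the more negative, reaction energy is said only for differences above 1.0 kcal/mol; neither the level nor the medium changes: each number is a reaction energy at B3LYP-D3(BJ)/def2-SVP in the gas phase; reactants and products keep the structures optimised at B3LYP-D3(BJ)/def2-SVP, where their harmonic frequencies are computed as well; either member's reaction energy is a difference between the reactant and the product, each at its lowest located minimum: right-hand side less left-hand side; free energy is meant at 298.15 K, with each molecule as an ideal gas at 1 atm.

The reaction energies in electronic energy are -1.6 kcal/mol (the (methoxycarbonyl)methyl member) and -0.3 kcal/mol (the hydrogen member); the difference comes to 1.3 kcal/mol, and the lower value belongs to the (methoxycarbonyl)methyl member.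

For the reaction energy in free energy the calculation returns -0.3 kcal/mol for the (methoxycarbonyl)methyl member and 1.2 kcal/mol for the hydrogen member: the (methoxycarbonyl)methyl member is lower in reaction energy by 1.5 kcal/mol.

The hydrogen member's reaction energy less the (methoxycarbonyl)methyl member's equals the energy of an exchange on paper, in which the hydrogen member's reaction runs forwards and the (methoxycarbonyl)methyl member's backwards.

From electronic energy to free energy, +1.3 kcal/mol is the shift of the (methoxycarbonyl)methyl member's reaction energy and +1.5 kcal/mol that of the hydrogen member's; the difference was +1.3 kcal/mol and becomes +1.5 kcal/mol: a change of 0.2 kcal/mol.

From 33 reactions of this class 30 pairs were formed and counted: a pair's difference changes by a median of 0.2 kcal/mol, against 1.3 kcal/mol for a reaction energy alone, both as sizes; in eight pairs out of ten the change is 0.6 kcal/mol or less; for the 23 pairs that can be ranked in electronic energy, the ranking in free energy is the same in 22, reversed in none and too close to call in 1; this pair is one of the pairs counted for the class.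

In the case of one more pair from this class, no correction is applied: the difference in electronic energy is taken over in free energy, and eight times out of ten that misses by 0.6 kcal/mol or less; the ranking is kept in 22 of 23 ranked pairs; one reaction energy alone shifts by 1.3 kcal/mol in the median, at least double the 0.2 kcal/mol of a difference; what is measured is the change of the kind of energy, not the error of the harmonic treatment.

Held against that rule, this pair's difference changes by 0.2 kcal/mol, within the rule's 0.6 kcal/mol; the ranking is the same both times: the (methoxycarbonyl)methyl member lies lower in electronic energy and in free energy.

How often such an estimate holds was counted on some computed cases of the class; for further cases it may hold less often.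

The electronic reaction energies are better taken from ωB97M-V/def2-TZVP, which on the same geometries gives -8.2 kcal/mol for the (methoxycarbonyl)methyl member and -7.3 kcal/mol for the hydrogen member. In free energy that makes -5.8 kcal/mol for the hydrogen member, which is downhill, not uphill.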